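Look at what the forecaster had on the desk. It had the structures, the bonds that change, the level, the medium and the question, and it had no number of the calculation. You can start from the same place, so here is the reaction: `C[CH2:4][OH:5].c1ccc([C:1](c2ncco2)=[O:8])cc1>>C[CH:4]=[O:5].c1ccc([C@@H:1](c2ncco2)[OH:8])cc1`.

As drawn, from left to right, this step is an uncatalysed transfer of two hydrogens from an alcohol to a carbonyl group.

Partner A is `C[CH2:4][OH:5]`, which bears H5, H4, C4 and O5, and partner B is `[O:8]=[C:1](c1ccccc1)c1ncco1`, which bears C1 and O8.

Read the drawing with me. H4 leaves C4 and lands on C1, and H5 leaves O5 and lands on O8. So two bonds break, H4-C4 and O5-H5, and two form, H4-C1 and H5-O8. C4-O5 rises to a double bond, and C1-O8 drops to a single bond. C1 carries a phenyl ring and a five-membered ring with one nitrogen and one oxygen, and C4 carries a methyl group.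

What would you make of that from the structures alone? The forecaster reasoned that the five-membered ring would make C1 a good acceptor of hydride. It thought that partner A would be a modest hydride donor with only its methyl group at C4 to help. Both hydrogens would have to move through a cyclic arrangement with charge separation and no metal or acid to polarise the partners, and the forecaster concluded that this would be costly. The forecaster guessed a figure for the barrier on those grounds. The forecaster judged that the two sides of the reaction would lie close in energy. A transfer that balanced should give a central transition state, with the hydride about midway across. The forecaster guessed lengths for H4-C4 and H5-O8 to go with that picture.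

Now turn to the calculation. How high is the climb? For the energies, unless something else is named, an energy here is an electronic energy with zero-point energy at ωB97M-V/def2-TZVP on geometries from B3LYP-D3(BJ)/def2-SVP in the gas phase and a barrier is counted from the complex of the two partners. One set of structures, the saddle point and the minima on both sides as optimised at B3LYP-D3(BJ)/def2-SVP, gives a barrier in electronic energy with zero-point energy above the complex of the two partners in the gas phase of 27.9 kcal/mol at B3LYP-D3(BJ)/def2-SVP, 30.8 kcal/mol at B3LYP-D3(BJ)/6-31G(d), 28.9 kcal/mol at B3LYP-D3(BJ)/def2-TZVP, 30.8 kcal/mol at ωB97X-D/6-311+G(d,p) and 31.9 kcal/mol at ωB97M-V/def2-TZVP. The blind forecast of 33.0 kcal/mol for the barrier in electronic energy with zero-point energy above the complex of the two partners at ωB97M-V/def2-TZVP//B3LYP-D3(BJ)/def2-SVP in the gas phase was 1.1 kcal/mol too high, which counts as a hit. The step as a whole comes with a reaction energy that comes to -1.1 kcal/mol in electronic energy with zero-point energy between the minima at the two ends of the path at ωB97M-V/def2-TZVP//B3LYP-D3(BJ)/def2-SVP in the gas phase.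

What does the structure at the top of the climb look like? The saddle point has a single imaginary frequency of 1442i cm-1, the mark of a true transition state with one mode leading across. Take the bond that H4 leaves. The optimised structures give H4-C4 measuring 1.11 Å at the reactant end of the path and H4-C4 measuring 1.34 Å at the transition state. The forecast of 1.35 Å for H4-C4 was 0.01 Å too long, which counts as a hit. And where does H4 arrive? On the carbonyl carbon the calculation has H4-C1 measuring 1.36 Å and H4-C1 measuring 1.11 Å at the product end of the path.

Now follow H5. Its old bond to oxygen shows O5-H5 measuring 0.97 Å at the reactant end of the path and O5-H5 measuring 1.24 Å at the transition state. Its new bond to the carbonyl oxygen shows H5-O8 measuring 0.98 Å at the product end of the path and H5-O8 measuring 1.15 Å at the transition state. The forecast of 1.25 Å for H5-O8 was 0.10 Å too long, which counts as a hit.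

Lengths tell you where the atoms stand. How far has the bonding itself come? Here charges are IAO charges and bond orders are Wiberg bond orders in the IAO basis, at B3LYP-D3(BJ)/def2-SVP. Begin with the pair of bonds that carries H4. H4-C4 has covered 51% of the way to its product bond order at the transition state, and H4-C1 has covered 48% of the way to its product bond order. At the transition state, H4-C4 and H4-C1 are about equally far along. Now take the pair that carries H5. O5-H5 has covered 59% of the way to its product bond order at the transition state, and H5-O8 has covered 60% of the way to its product bond order. H5-O8 and O5-H5 are about equally far along at the transition state. What happens along the whole path? Along the path H5-O8 and H4-C1 change together, and along the path the bonds change in one stage. Pool the four bonds, and on average the four forming and breaking bonds stand at 55% of their change in bond order at the transition state. Where does that leave the saddle point? The blind forecast that the transition state would be central holds: the saddle point is central.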